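Two bonds have to be made in `C/[N+:7]([CH2-:5])=[CH:2]\C#N.CCO[C:1]#[CH:9]>>CCO[C:1]1=[CH:9][C@H:2](C#N)[N:7](C)[CH2:5]1`, C2-C9 and C5-C1, and no bond has to be broken. Read the left side atom by atom. The three-atom unit `C/[N+:7]([CH2-:5])=[CH:2]\C#N` runs from the methylene end C5 through N7, which carries a methyl group, to C2, which carries a hydrogen and the cyano group. As drawn, C5 bears a formal negative charge, N7 bears a formal positive charge, and N7 is double-bonded to C2. The other partner, `CCO[C:1]#[CH:9]`, is an alkyne: C1 carries the ethoxy group through its oxygen, and C9 is the terminal carbon with its hydrogen. C9-C1 is a triple bond as drawn.

Each end of the three-atom unit has to meet one end of that triple bond, and the product shows which pairing is drawn: the cyano-bearing C2 goes to the terminal C9, and the methylene end C5 goes to the ethoxy-bearing C1. Counting round the product from N7 gives C2, C9, C1 and C5 and then N7 again, so a five-membered ring closes, with nitrogen as its one heteroatom. N7 now carries three single bonds, to the methyl carbon, to C2 and to C5, and no formal charge remains. C9-C1 drops from a triple to a double bond and stands in the ring with the ethoxy group on C1 and a hydrogen on C9. C2 holds four different groups, a hydrogen, the cyano group, N7 and C9, and the product is drawn as one stereoisomer at that centre. C5 is a ring methylene group between C1 and N7. The question left is how high the saddle point of this step stands.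

No structure was relaxed in a solvent: each number there rests on single points at the gas-phase geometries and is set against the gas phase; energies are electronic, at B3LYP-D3(BJ)/def2-SVP, the barrier counted from the complex of the two partners; 0.5 kcal/mol or less counts as about the same. For this step the calculation finds a barrier of 6.0 kcal/mol in the gas phase. Acetonitrile raises the barrier by 1.1 kcal/mol in the conductor-like model and raises it by 0.7 kcal/mol in SMD. Toluene raises the barrier by 0.5 kcal/mol in the conductor-like model and raises it by 0.2 kcal/mol in SMD: both count as about the same as in the gas phase. In the conductor-like model the barrier comes out 0.6 kcal/mol higher in acetonitrile than in toluene. The charges are IAO charges. The labelled atoms are C2, C5 and N7 of the three-atom unit and C1 and C9 of the alkyne as drawn, and at them C2-C9 and C5-C1 form and C9-C1 drops from a triple to a double bond. The labelled atoms bear 0.18 e less charge, whatever its sign, at the transition state than at the reactant end of the path. Of every 100 steps computed alike whose labelled atoms bear over 0.10 e less charge, signs aside, at the transition state, acetonitrile in the conductor-like model lowers the barrier in 31, leaves it about the same in 35 and raises it in 34: this step is one of the 34 with the higher barrier; in SMD acetonitrile raises this step's barrier.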